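Two groups frame the reacting atoms in `FC(F)(F)[C:6](=[CH2:9])[N-:4][N+:7]#[C:3]c1ccco1>>FC(F)(F)[C:6]1=[N:4][N:7]=[C:3](c2ccco2)[CH2:9]1`: a trifluoromethyl group on C6 and a furan ring on C3. C6 also carries the methylene carbon C9 through a double bond and N4 through a single bond. N4 bears a formal negative charge and is bonded to N7, which bears a formal positive charge and a triple bond to C3. The chain C9, C6, N4, N7, C3 therefore has two open ends: C9 with its two hydrogens and C3 with its furan ring.

What does the step do to this chain?

As drawn, from left to right, this step is a 1,5-electrocyclisation of an N-vinyl nitrile imine.

The new bond C3-C9 forms, and the product is a five-membered ring of C3, C9, C6, N4 and N7. C6-C9 drops to a single bond. N4-C6 rises to a double bond. C3-N7 is drawn triple on the left and double on the right. The formal charges are gone from the product as drawn, and C9 is now a methylene group between C3 and C6.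

Where do the structures of the calculation come from? The saddle point and the minima on both sides were optimised at B3LYP-D3(BJ)/def2-SVP, and each further level below is a single point on those geometries. How high is the barrier at the geometry's own level? What do the single points give for this same saddle point? How far does each stand from the first value?

Here the level is B3LYP-D3(BJ)/def2-SVP in the gas phase, energies are told in electronic energy and a barrier is measured from the reactant at its lowest located minimum, save where something else is named. For the closure of the ring, the calculation finds a barrier of 17.7 kcal/mol in electronic energy above the reactant at its lowest located minimum at B3LYP-D3(BJ)/def2-SVP in the gas phase. The first single point yields a barrier of 15.6 kcal/mol in electronic energy above the reactant at its lowest located minimum at PBE0-D3(BJ)/def2-TZVP//B3LYP-D3(BJ)/def2-SVP in the gas phase. The second yields a barrier of 15.7 kcal/mol in electronic energy above the reactant at its lowest located minimum at ωB97X-D/6-311+G(d,p)//B3LYP-D3(BJ)/def2-SVP in the gas phase. The third shares its functional with the second, has another basis set, and yields a barrier of 16.4 kcal/mol in electronic energy above the reactant at its lowest located minimum at ωB97X-D/def2-TZVP//B3LYP-D3(BJ)/def2-SVP in the gas phase.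

Now the energy of the ring against the open chain. The geometry's own level has a reaction energy that comes to -38.2 kcal/mol in electronic energy between the reactant and the product, each at its lowest located minimum at B3LYP-D3(BJ)/def2-SVP in the gas phase. The first single point has a reaction energy that comes to -44.3 kcal/mol in electronic energy between the reactant and the product, each at its lowest located minimum at PBE0-D3(BJ)/def2-TZVP//B3LYP-D3(BJ)/def2-SVP in the gas phase. The second has a reaction energy that comes to -47.0 kcal/mol in electronic energy between the reactant and the product, each at its lowest located minimum at ωB97X-D/6-311+G(d,p)//B3LYP-D3(BJ)/def2-SVP in the gas phase. The third has a reaction energy that comes to -46.1 kcal/mol in electronic energy between the reactant and the product, each at its lowest located minimum at ωB97X-D/def2-TZVP//B3LYP-D3(BJ)/def2-SVP in the gas phase.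

How far, then, does each barrier stand from the value at the geometry's own level? The single points are taken in the same order as before.

Set against B3LYP-D3(BJ)/def2-SVP, PBE0-D3(BJ)/def2-TZVP//B3LYP-D3(BJ)/def2-SVP lowers the barrier, counted from the reactant at its lowest located minimum, by 2.1 kcal/mol; both barriers are in electronic energy in the gas phase. For the second single point, set against B3LYP-D3(BJ)/def2-SVP, ωB97X-D/6-311+G(d,p)//B3LYP-D3(BJ)/def2-SVP lowers the barrier, counted from the reactant at its lowest located minimum, by 2.0 kcal/mol; both barriers are in electronic energy in the gas phase. For the third, set against B3LYP-D3(BJ)/def2-SVP, ωB97X-D/def2-TZVP//B3LYP-D3(BJ)/def2-SVP lowers the barrier, counted from the reactant at its lowest located minimum, by 1.3 kcal/mol; both barriers are in electronic energy in the gas phase.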